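`C[C:6]1=[C:9](c2ncco2)[CH2:4]O[CH2:8]1`

Two methylene carbons, C8 and C4, flank the ring oxygen of the five-membered ring in `C[C:6]1=[C:9](c2ncco2)[CH2:4]O[CH2:8]1`, and each carries two hydrogens, among them H8 on C8 and H4 on C4. Beside them stand the two carbons of the ring double bond: C6, which bears a methyl group and is joined to C8, and C9, which bears the oxazole ring and is joined to C4. The whole step is drawn as `C[C:6]1=[C:9](c2ncco2)[CH2:4]O[CH2:8]1>>C[c:6]1[c:9](-c2ncco2)[cH:4]o[cH:8]1.[H][H]`. H4 and H8 leave their carbons and join as dihydrogen: H4-C4 and C8-H8 break, and H4-H8 forms. Within the ring, C9-C6 drops to a single bond, while C4-C9 and C6-C8 gain double-bond character. The step drawn here, read from left to right, is a loss of dihydrogen from a five-membered ring (a 1,4-elimination across the ring).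

What is open can be put as questions. How high is the saddle point of this step above the reactant? How far does that height depend on the level of theory applied to the same structures? Does a continuum medium move it? And where, in energy, does the path end?

For what comes now, the level is ωB97M-V/def2-TZVP//B3LYP-D3(BJ)/def2-SVP in the gas phase and the energies are given in electronic energy, unless something else is named; a barrier is counted from the reactant at its lowest located minimum. For the departure of H4 and H8 the calculation finds a 54.8 kcal/mol barrier in electronic energy above the reactant at its lowest located minimum at ωB97M-V/def2-TZVP//B3LYP-D3(BJ)/def2-SVP in the gas phase.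

What happens to this value when the functional and the basis set change while the structures stay in place? In this comparison, keeping the structures of the saddle point and of the minima on both sides as B3LYP-D3(BJ)/def2-SVP gave them, the barrier in electronic energy above the reactant at its lowest located minimum in the gas phase is 52.1 kcal/mol at B3LYP-D3(BJ)/def2-SVP, 57.2 kcal/mol at M06-2X/6-31G(d), 56.5 kcal/mol at M06-2X/def2-TZVP, 56.3 kcal/mol at ωB97X-D/def2-TZVP and 54.8 kcal/mol at ωB97M-V/def2-TZVP. Each of these values can also be read as an offset from the level that supplied the geometries. Set against B3LYP-D3(BJ)/def2-SVP, M06-2X/6-31G(d)//B3LYP-D3(BJ)/def2-SVP raises the barrier, counted from the reactant at its lowest located minimum, by 5.1 kcal/mol, both in electronic energy in the gas phase. In the same way, set against B3LYP-D3(BJ)/def2-SVP, M06-2X/def2-TZVP//B3LYP-D3(BJ)/def2-SVP raises the barrier, counted from the reactant at its lowest located minimum, by 4.4 kcal/mol, both in electronic energy in the gas phase. Likewise, set against B3LYP-D3(BJ)/def2-SVP, ωB97X-D/def2-TZVP//B3LYP-D3(BJ)/def2-SVP raises the barrier, counted from the reactant at its lowest located minimum, by 4.2 kcal/mol, both in electronic energy in the gas phase.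

The medium comes last, with two solvents and two continuum models for each. Going from the gas phase to a conductor-like polarizable continuum model of acetonitrile at B3LYP-D3(BJ)/def2-SVP, in electronic energy, moves the barrier, counted from the reactant at its lowest located minimum, by 0.3 kcal/mol, which counts as about the same. For the second model of that solvent, going from the gas phase to the SMD (solvation model based on density) continuum model of acetonitrile at B3LYP-D3(BJ)/def2-SVP, in electronic energy, moves the barrier, counted from the reactant at its lowest located minimum, by 0.4 kcal/mol, which counts as about the same. Turning to the other solvent, going from the gas phase to a conductor-like polarizable continuum model of toluene at B3LYP-D3(BJ)/def2-SVP, in electronic energy, moves the barrier, counted from the reactant at its lowest located minimum, by 0.2 kcal/mol, which counts as about the same. For its second model, going from the gas phase to the SMD (solvation model based on density) continuum model of toluene at B3LYP-D3(BJ)/def2-SVP, in electronic energy, moves the barrier, counted from the reactant at its lowest located minimum, by 0.4 kcal/mol, which counts as about the same.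

There remains the end of the path, with the substituted ring and dihydrogen as products. The step has a reaction energy in electronic energy between the minima at the two ends of the path at B3LYP-D3(BJ)/def2-SVP in the gas phase that comes to 13.7 kcal/mol. The same step has a reaction energy in electronic energy between the minima at the two ends of the path at ωB97M-V/def2-TZVP//B3LYP-D3(BJ)/def2-SVP in the gas phase that comes to 14.6 kcal/mol.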